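Start with what sits on the reacting atoms in `[CH:5]#[N+:8][CH2-:9].CC(=O)OCC[C:3]#[CH:4]>>CC(=O)OCC[C:3]1=[CH:4][CH2:9][N:8]=[CH:5]1`: C5 carries one hydrogen and C9 two, at the two ends of the nitrile ylide `[CH:5]#[N+:8][CH2-:9]`, while the alkyne `[CH:4]#[C:3]CCOC(C)=O` has a lone hydrogen on C4 and, on C3, a two-carbon chain ending in the oxygen of an acetate ester. As drawn, from left to right, this step is a 1,3-dipolar cycloaddition of a nitrile ylide to an alkyne. The ylide is drawn with a formal plus on N8 and a formal minus on C9. The ester group stands two methylene units away from C3, outside the set of reacting atoms. The product side is one molecule, `CC(=O)OCC[C:3]1=[CH:4][CH2:9][N:8]=[CH:5]1`. Two bonds are new: C5-C3 and C9-C4. Each joins one end of the ylide to one alkyne carbon, with C5 bonding to the substituted carbon C3 and C9 bonding to the terminal carbon C4. No bond breaks. A five-membered ring closes, made of C3, C4, C9, N8 and C5. C3-C4 drops to a double bond. The carbon-nitrogen triple bond of the ylide is drawn as a double bond in the ring. The product is drawn with no formal charges. The ring's two double bonds are joined through the new bond C5-C3, and C9 is the one ring atom in neither of them. A reaction energy here is the product side's energy less the reactant side's, taken between the separate, relaxed molecules of the two sides; throughout this class two molecules become one; a single level serves throughout, B3LYP-D3(BJ)/def2-SVP in the gas phase, for geometries and harmonic frequencies too. For this step the calculation gives a reaction energy of -92.6 kcal/mol in electronic energy and of -86.3 kcal/mol with zero-point energy: its correction is +6.3 kcal/mol. The correction is a change in zero-point energy, the energy that every vibration keeps even at absolute zero: two molecules end as one, so free motion has turned into further vibrations, and the product side holds more zero-point energy. Across all classes, over 22,029 computed steps in which two molecules become one (none larger than 28 non-hydrogen atoms), the corrections have their median at +4.5 kcal/mol; +3.4 kcal/mol to +5.6 kcal/mol holds four in five; a step of an unknown class can go by this: add 4.5 kcal/mol to its electronic reaction energy, give or take 1.1 kcal/mol. That margin comes from the classes counted, most of them cycloadditions, and holds less often outside them. In this one class 296 steps are counted: median correction +5.7 kcal/mol, four fifths of them between +5.4 kcal/mol and +6.4 kcal/mol; this step's own correction lies inside that range. With the class known, add 5.7 kcal/mol to a further step's electronic reaction energy to get the one with zero-point energy, with a margin of 0.7 kcal/mol, that range's farthest reach from its median; the margins told here describe the correction's spread, not the reaction energy's accuracy. On this step the coarser rule gives -88.1 kcal/mol against -86.3 kcal/mol computed: 1.8 kcal/mol apart, outside the coarser rule's margin of 1.1 kcal/mol. With the class's median instead, -92.6 kcal/mol plus 5.7 kcal/mol makes -86.9 kcal/mol, 0.6 kcal/mol away from the computed -86.3 kcal/mol, inside the class's margin of 0.7 kcal/mol; of the two the class's rule lands nearer.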